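`FC(F)(F)/[CH:6]=[CH:2]/[CH:4]=[CH2:9].COC(=O)C[CH:3]=[O:8]`

On one side of this step, a trifluoromethyl group stands on C6, one end of the diene, and the other end, C9, is a bare methylene. On the other side, C3 is the carbonyl carbon of an aldehyde, double-bonded to O8, and a methylene links C3 to the ester group. The step is written `FC(F)(F)/[CH:6]=[CH:2]/[CH:4]=[CH2:9].COC(=O)C[CH:3]=[O:8]>>COC(=O)C[C@@H:3]1[C@H:6](C(F)(F)F)[CH:2]=[CH:4][CH2:9][O:8]1`.

The step drawn here, read from left to right, is a hetero-Diels-Alder reaction of a diene with a heterodienophile. Reading across the arrow, two bonds form, C6-C3 and C9-O8, and a six-membered ring closes that contains O8. C3-O8 drops to a single bond, C6-C2 drops to a single bond, C4-C9 drops to a single bond, and C2-C4 rises to a double bond. In the product, the trifluoromethyl group and the methylene that carries the ester group stand on neighbouring ring carbons, C6 and C3.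

The saddle point of this step and the minima on both sides were optimised at B3LYP-D3(BJ)/def2-SVP. At the saddle point the reacting atoms form a ring of six atoms, and the shape is endo. Every other level in this discussion is a single point on those geometries, and the discussion concerns this one saddle point. How high is the barrier to forming C6-C3 and C9-O8? What does a change of level do to that number, and what becomes of the reaction energy?

Unless the sentence names something else, read every energy as electronic energy at B3LYP-D3(BJ)/def2-SVP in the gas phase and every barrier as measured from the separated molecules.

Start with the shifts, and with the single point whose functional carries the same name as that of the geometry's level. In the calculation, set against B3LYP-D3(BJ)/def2-SVP, B3LYP/6-31G(d)//B3LYP-D3(BJ)/def2-SVP raises the barrier, counted from the separated molecules, by 10.4 kcal/mol (this shift includes the effect of dropping the dispersion correction); both barriers are in electronic energy in the gas phase. Two further levels share one functional and differ in basis set. For the first of this pair, set against B3LYP-D3(BJ)/def2-SVP, M06-2X/6-311+G(d,p)//B3LYP-D3(BJ)/def2-SVP raises the barrier, counted from the separated molecules, by 5.1 kcal/mol; both barriers are in electronic energy in the gas phase. For its partner, set against B3LYP-D3(BJ)/def2-SVP, M06-2X/def2-TZVP//B3LYP-D3(BJ)/def2-SVP raises the barrier, counted from the separated molecules, by 7.1 kcal/mol; both barriers are in electronic energy in the gas phase. One level with another functional remains, and there set against B3LYP-D3(BJ)/def2-SVP, ωB97X-D/def2-TZVP//B3LYP-D3(BJ)/def2-SVP raises the barrier, counted from the separated molecules, by 10.0 kcal/mol; both barriers are in electronic energy in the gas phase.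

Now the barriers themselves, with the geometry's own level at the head and the others in the order just taken. On the geometries optimised at B3LYP-D3(BJ)/def2-SVP, the saddle point's and those of the minima on both sides, the barrier in electronic energy above the separated molecules in the gas phase comes to 16.3 kcal/mol at B3LYP-D3(BJ)/def2-SVP, 26.7 kcal/mol at B3LYP/6-31G(d), 21.4 kcal/mol at M06-2X/6-311+G(d,p), 23.4 kcal/mol at M06-2X/def2-TZVP and 26.3 kcal/mol at ωB97X-D/def2-TZVP.

The reaction energy remains, taken level by level in the same order. The step as drawn comes out with a reaction energy of -29.2 kcal/mol between the separate, relaxed molecules of the two sides, in electronic energy at B3LYP-D3(BJ)/def2-SVP in the gas phase. Beside it stands a reaction energy of -19.5 kcal/mol between the separate, relaxed molecules of the two sides, in electronic energy at B3LYP/6-31G(d)//B3LYP-D3(BJ)/def2-SVP in the gas phase. For the pair that shares one functional, the calculation has a reaction energy of -30.6 kcal/mol between the separate, relaxed molecules of the two sides, in electronic energy at M06-2X/6-311+G(d,p)//B3LYP-D3(BJ)/def2-SVP in the gas phase. Its partner on the other basis set has a reaction energy of -29.2 kcal/mol between the separate, relaxed molecules of the two sides, in electronic energy at M06-2X/def2-TZVP//B3LYP-D3(BJ)/def2-SVP in the gas phase. Last comes a reaction energy of -26.1 kcal/mol between the separate, relaxed molecules of the two sides, in electronic energy at ωB97X-D/def2-TZVP//B3LYP-D3(BJ)/def2-SVP in the gas phase.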